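A: Start from `C1O[C:3]1([CH:4]=[O:7])[CH:2]=[O:5]`. C3 is a ring carbon of a three-membered ring made of two carbons and one oxygen. It carries two aldehyde groups: C2 with H2 and O5, and C4 with O7.
B: And the products are `C1O/[C:3]1=[CH:4]/[OH:7]` and `[O+:5]#[C-:2]`. Which bonds have to change for that?
A: C2 leaves with O5 as carbon monoxide. C2-C3 breaks and C2-H2 breaks. H2 ends up on the oxygen of the other aldehyde group, where O7-H2 forms.
B: What becomes of the remaining aldehyde group?
A: As drawn, C4-O7 drops to a single bond and C3-C4 rises to a double bond, while C2-O5 rises to a triple bond in the departing carbon monoxide. The three-membered ring is drawn unchanged on both sides.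
B: What shape do the reacting atoms take at the saddle point?
A: Five of the six named atoms form a ring there, and a bond that changes lies outside it.
B: Two bonds break and one forms in a single step. How high is the barrier, and how does the number differ from level to level?
A: The convention comes before any number: the level is B3LYP-D3(BJ)/def2-SVP in the gas phase and the energies are given in electronic energy, unless something else is named; a barrier is counted from the minimum at the reactant end of the path.
B: Then the geometry's own level.
A: For this saddle point the computed result is a barrier of 48.2 kcal/mol in electronic energy above the minimum at the reactant end of the path at B3LYP-D3(BJ)/def2-SVP in the gas phase.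
B: And the energy between the two ends?
A: The path has a 23.8 kcal/mol reaction energy in electronic energy between the minima at the two ends of the path at B3LYP-D3(BJ)/def2-SVP in the gas phase.
B: Next, single points on those optimised structures. What is left when the dispersion term is taken out?
A: That single point gives a barrier of 48.2 kcal/mol in electronic energy above the minimum at the reactant end of the path at B3LYP/def2-SVP//B3LYP-D3(BJ)/def2-SVP in the gas phase.
B: What is the term's own share?
A: At B3LYP-D3(BJ)/def2-SVP, in electronic energy, the D3(BJ) dispersion term moves the barrier, counted from the minimum at the reactant end of the path, by 0.0 kcal/mol, which counts as about the same.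
B: And the reaction energy there?
A: It comes out as a 22.7 kcal/mol reaction energy in electronic energy between the minima at the two ends of the path at B3LYP/def2-SVP//B3LYP-D3(BJ)/def2-SVP in the gas phase.
B: Now the remaining level.
A: Here the calculation finds a barrier of 50.7 kcal/mol in electronic energy above the minimum at the reactant end of the path at ωB97M-V/def2-TZVP//B3LYP-D3(BJ)/def2-SVP in the gas phase.
B: The two ends?
A: Between them lies an 18.2 kcal/mol reaction energy in electronic energy between the minima at the two ends of the path at ωB97M-V/def2-TZVP//B3LYP-D3(BJ)/def2-SVP in the gas phase.
B: And the shift against the geometry's own level?
A: Going from B3LYP-D3(BJ)/def2-SVP to ωB97M-V/def2-TZVP//B3LYP-D3(BJ)/def2-SVP, in electronic energy in the gas phase, raises the barrier, counted from the minimum at the reactant end of the path, by 2.5 kcal/mol.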